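Let us start with what is on the board: `[C:3](C(Nc1nc(NC)nc(-n2ncnc2)n1)(CC)CC)#[CH:7].c1(ccc(C[N:1]=[N+:9]=[N-:6])cc1)F>>c1cc(ccc1C[n:1]1[n:9][n:6][c:3](C(Nc2nc(nc(NC)n2)-n2ncnc2)(CC)CC)[cH:7]1)F`. In kind, the step is a cycloaddition of an azide to a terminal alkyne that gives the 1,4-triazole.

We read the drawing slowly. On the alkyne, C7 carries the hydrogen. C3 carries a carbon with two ethyl groups and an amino nitrogen, and that nitrogen links to a triazine ring. The triazine also bears a methylamino group and a triazolyl ring. On the azide, N1 carries the fluorobenzyl methylene, N9 stands in the middle and N6 is the terminal nitrogen. In the product, C7-N1 and C3-N6 are new bonds, and the atoms C3, C7, N1, N9 and N6 make up the new triazole ring.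

Now we hear a forecaster. The forecaster was shown the drawings, the changing bonds, the method and what was asked, and no number. The forecaster reasoned that conjugation should do nothing for this alkyne. It judged C3 to behave like the carbon of a simple alkyl alkyne. The forecaster expected a barrier close to that of a plain alkyl azide adding to such an alkyne, and it expected the main cost to lie in bending both partners out of their linear shapes. The forecaster thought that contact of the benzyl ring with the triazine and ethyl groups should bring the value down. The forecaster reasoned that the tertiary centre at C3 should add some cost back. For the forming bonds the forecaster reasoned that the terminal carbon C7 should be the more accessible and that N1 should be the more nucleophilic end of the azide. The forecaster expected C7-N1 to be the shorter forming bond and C3-N6 the longer.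

Let us turn to the energies. We agree on one convention: barriers count from the separated molecules, as gas-phase electronic energy. A neural network potential named OrbMol v2 supplied the energies and geometries. The potential approximates ωB97M-V/def2-TZVPD. Energies and geometries both carry a correction from a small network taught on like steps at the potential's target DFT level.

For the whole step we write down a reaction energy of -80.1 kcal/mol between the separated, relaxed molecules of the two sides. How large is the barrier? The calculation gives a barrier that comes to 15.8 kcal/mol. The blind forecast of 17.0 kcal/mol for the barrier was 1.2 kcal/mol too high. The barrier is that of a single starting conformer.

How far have the bonds changed at the transition state? The charges and the Wiberg bond orders were taken from GFN2-xTB. The two new contacts show a C7-N1 bond order of 0.28 at the saddle and a C3-N6 bond order of 0.26. Within the partners, the same structure carries a C7-C3 bond order of 2.58, an N1-N9 bond order of 1.45 and an N9-N6 bond order of 2.12.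

Next we want distances, and the product gives us a reference on the board: C7-N1 measuring 1.35 Å at the product end, and C3-N6 measuring 1.36 Å at the product end. Back at the transition state, the computed structure shows a C7-N1 length of 2.10 Å in the transition structure. The guess of 2.12 Å for C7-N1 turned out 0.02 Å too long. On the substituted carbon, the same structure has C3-N6 measuring 2.20 Å at the saddle. The forecast of 2.20 Å for C3-N6 proved right to the printed digit.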